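The bonds at stake in `C[C:1](C)([C:9]#[CH:3])[O:5][S@@:6](=O)C(F)(F)F>>C[C:1](C)=[C:9]=[CH:3][S@:6](=O)(C(F)(F)F)=[O:5]` are C3-S6, which forms, and C1-O5, which breaks. Around them the drawing shows a wider change: the triple bond C3-C9 becomes a double bond, C9-C1 rises to a double bond, and O5-S6 rises to a double bond. S6 keeps O5 and takes up C3, while C1 gives up O5, and the atoms C1, C9, C3, S6 and O5 make up a ring of five atoms at the transition state.

The companion reaction, `COc1ccc([S@:6](=O)[O:5][C:1](C)(C)[C:9]#[CH:3])cc1>>COc1ccc([S@@:6](=O)([CH:3]=[C:9]=[C:1](C)C)=[O:5])cc1`, makes and breaks the same bonds. One thing differs: the group on S6, trifluoromethyl in one member and 4-methoxyphenyl in the other. That group stands directly on an atom that gains a bond. What does the exchange do to the barrier? Does it touch the forming bond and the breaking bond alike?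

Unless the sentence names something else, read every energy as electronic energy at ωB97M-V/def2-TZVP on geometries from B3LYP-D3(BJ)/def2-SVP in the gas phase and every barrier as measured from the reactant at its lowest located minimum. For the barrier itself, from the trifluoromethyl member to the 4-methoxyphenyl member the barrier in electronic energy above the reactant at its lowest located minimum at ωB97M-V/def2-TZVP//B3LYP-D3(BJ)/def2-SVP in the gas phase goes down by 4.0 kcal/mol, from 30.4 kcal/mol to 26.4 kcal/mol. In the energies of the geometry optimisation itself, the barrier in electronic energy above the reactant at its lowest located minimum at B3LYP-D3(BJ)/def2-SVP in the gas phase for the trifluoromethyl member, 29.1 kcal/mol, and that for the 4-methoxyphenyl member, 29.7 kcal/mol, are about the same.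

The saddle points come next, one bond at a time. By bond order is meant the Wiberg bond order in the IAO basis, by charge the IAO charge, at B3LYP-D3(BJ)/def2-SVP. The group stands on S6. The bond to ask about next is C3-S6, the one that S6 gains. How long is it at each saddle point? C3-S6 at the transition state of the trifluoromethyl member, 2.45 Å, is longer than that bond at the transition state of the 4-methoxyphenyl member, 2.03 Å. The breaking bond C1-O5 lies one bond away from S6. How long is that one? C1-O5 at the transition state of the trifluoromethyl member, 2.04 Å, is longer than that bond at the transition state of the 4-methoxyphenyl member, 1.62 Å.

Within each member, which of the two has come further? At the transition state of the trifluoromethyl member, C1-O5 is further along than C3-S6, while at the transition state of the 4-methoxyphenyl member, C3-S6 is further along than C1-O5. On the position along the path, the transition state is central in both members. And where does each step end? The reaction energy in electronic energy between the reactant and the product, each at its lowest located minimum at ωB97M-V/def2-TZVP//B3LYP-D3(BJ)/def2-SVP in the gas phase for the trifluoromethyl member, -12.1 kcal/mol, is higher than that for the 4-methoxyphenyl member, -14.1 kcal/mol.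

Now the reacting atoms, beginning with the atom that carries the group. On S6, the charge on S6 at the transition state of the 4-methoxyphenyl member, 1.60 e, is more positive than that at the transition state of the trifluoromethyl member, 1.41 e. Its neighbour O5 comes next: the charge on O5 at the transition state of the trifluoromethyl member, -0.77 e, is more negative than that at the transition state of the 4-methoxyphenyl member, -0.65 e. At the far end of the breaking bond, the charge on C1 at the transition state of the trifluoromethyl member, 0.21 e, and that at the transition state of the 4-methoxyphenyl member, 0.22 e, are about the same. The atom that S6 takes up is C3, and here the charge on C3 at the transition state of the trifluoromethyl member, -0.20 e, is more positive than that at the transition state of the 4-methoxyphenyl member, -0.32 e.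

Does the charge on C3 at the transition state go along with the barrier in this pair?

In this pair the lower barrier in electronic energy above the reactant at its lowest located minimum at ωB97M-V/def2-TZVP//B3LYP-D3(BJ)/def2-SVP in the gas phase goes with the more negative charge on C3 at the transition state.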